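How high is the barrier of `CC[N:7]([CH2:1][NH:6]N)[CH2:2]C>>CC[N:7]=[CH2:1].C[CH2:2][NH:6]N`, and what does its transition state look like?

Let us start with what the forecaster could see and what it could not. It could see the structures, the bonds that change, the level and the medium, and it could see no number of the calculation. You and I can read the same structures from left to right.

On the left stands one molecule. N7 is a tertiary nitrogen with three carbons on it: the ethyl carbon C2, the carbon of a second ethyl group, and the methylene carbon C1. C1 is also bonded to N6, and N6 carries a further nitrogen with no carbon on it. On the right stand two molecules. In one of them C1 is doubly bonded to N7, and N7 keeps one ethyl group. In the other, the ethyl group that holds C2 is bonded to N6, and N6 is still bonded to its neighbouring nitrogen. N6-C2 forms, C2-N7 breaks, N6-C1 breaks, and C1-N7 rises to a double bond. These changes involve N6, C1, N7 and C2, and at the transition state the reacting atoms form a ring of four atoms.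

Now the forecaster's reasoning. The forecaster reasoned that carrying a saturated carbon across so small a ring with scant orbital help would be costly. It thought that C2 would have to pass through a roughly trigonal arrangement between the two nitrogens. The forecaster expected some relief from N6 as a nucleophile and from iminium character building at C1 and N7, but it judged that no cheaper shortcut would be open. The forecaster concluded that the cost would outweigh the relief, and it settled on a figure for the barrier from there. It reasoned that the exchange of two carbon-nitrogen single bonds for one single bond and one pi bond would be close to thermoneutral, and that the transition state should then stand near the middle of the path. It expected N6-C1 to be clearly stretched at the transition state and N6-C2 to be a little longer, since the transfer of the alkyl group should trail the formation of the imine.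

Let us turn to the energies. Barriers are counted from the minimum at the reactant end of the path; unless something else is named they are given in electronic energy, in the gas phase, at ωB97M-V/def2-TZVP//B3LYP-D3(BJ)/def2-SVP. Across the step the calculation gives a reaction energy of 8.5 kcal/mol in electronic energy between the minima at the two ends of the path at ωB97M-V/def2-TZVP//B3LYP-D3(BJ)/def2-SVP in the gas phase. At this level and between these minima, the step is more uphill than the forecaster's guess of close to thermoneutral. The climb itself comes out as a barrier of 85.0 kcal/mol in electronic energy above the minimum at the reactant end of the path at ωB97M-V/def2-TZVP//B3LYP-D3(BJ)/def2-SVP in the gas phase. The blind forecast of 48.0 kcal/mol for the barrier in electronic energy above the minimum at the reactant end of the path at ωB97M-V/def2-TZVP//B3LYP-D3(BJ)/def2-SVP in the gas phase came out 37.0 kcal/mol too low.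

Next come the distances, and we take them one bond at a time. For the new bond, the optimised structure has N6-C2 at 2.06 Å at the transition state. The forecast of 2.15 Å for N6-C2 came out 0.09 Å too long, which counts as a hit. The finished bond appears as N6-C2 at 1.45 Å at the product end of the path. At the other bond of N6, the path starts with N6-C1 at 1.46 Å at the reactant end of the path and comes to N6-C1 at 1.48 Å at the transition state. The forecast of 2.05 Å for N6-C1 came out 0.57 Å too long. The bond that C2 leaves goes from C2-N7 at 1.46 Å at the reactant end of the path to C2-N7 at 2.32 Å at the transition state. Set beside the new bond, C2-N7 at the transition state, 2.32 Å, is longer than N6-C2, 2.06 Å.

Charges and bond orders come next. The charges are IAO charges and the bond orders are of Wiberg's kind, in the IAO basis, at B3LYP-D3(BJ)/def2-SVP. The two nitrogens start with -0.25 e on N7 at the reactant end of the path and -0.34 e on N6. At the saddle point the calculation has -0.51 e on N7 at the transition state and -0.15 e on N6.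

The same structure carries a bond order of 0.42 for N6-C2, a bond order of 0.38 for C2-N7 and a bond order of 0.93 for N6-C1. Beside these stands a bond order of 1.12 for C1-N7.

What about the motion across the top? The computed saddle point has a single imaginary frequency of 441i cm-1. N6-C2 makes up 51% of the stretching of the three forming and breaking bonds in the imaginary mode, C2-N7 makes up 48% of the stretching of the three forming and breaking bonds in the imaginary mode, and N6-C1 makes up 2% of the stretching of the three forming and breaking bonds in the imaginary mode. Along the path the bonds change in one stage, and along the path N6-C1 lags behind N6-C2.

That leaves the position of the transition state on the path. N6-C2 has made 41% of its change in bond order at the transition state; C2-N7 has made 61% of its change in bond order; and N6-C1 has made 7% of its change in bond order. The forecaster's guess that the transfer of the alkyl group would trail the formation of the imine does not hold. On average the three forming and breaking bonds stand at 36% of their change in bond order. The step also has a synchronicity of 0.60 at the transition state. The blind forecast that the transition state would be central does not hold: this is an early transition state.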